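Start with the frontier orbitals of the two molecules. Partner A is `O=C([C:4]#[N+:7][S-:2])C(F)(F)F`, which bears S2, C4 and N7, and partner B is `C/[N:6]=[CH:1]/CCC#N`, which bears C1 and N6. Partner A has the HOMO of partner A at -7.2 eV at B3LYP-D3(BJ)/def2-SVP and the LUMO of partner A at -3.6 eV at B3LYP-D3(BJ)/def2-SVP. Partner B has the HOMO of partner B at -7.1 eV at B3LYP-D3(BJ)/def2-SVP and the LUMO of partner B at -0.5 eV at B3LYP-D3(BJ)/def2-SVP.

What do these two molecules become? The step as drawn is `O=C(C(F)(F)F)[C:4]#[N+:7][S-:2].C/[N:6]=[CH:1]/CCC#N>>C[N:6]1[C:4](C(=O)C(F)(F)F)=[N:7][S:2][C@H:1]1CCC#N`. As drawn, from left to right, this step is a 1,3-dipolar cycloaddition of a nitrile sulfide to an imine.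

Which bonds change? Two bonds form, C4-N6 and S2-C1, N6-C1 drops to a single bond, and C4-N7 drops from a triple to a double bond. The product holds a five-membered ring.

Which groups sit on the reacting atoms? C4 carries a carbonyl group bearing the trifluoromethyl group. N6 carries a methyl group. C1 carries a hydrogen and a chain of two methylene groups ending in the cyano group.

How long are the forming bonds at the saddle point? The optimised structure has 2.03 Å for C4-N6 and 3.33 Å for S2-C1 at the transition state.

How far has each bond come? By bond order is meant the Wiberg bond order in the IAO basis, by charge the IAO charge, at B3LYP-D3(BJ)/def2-SVP. In the calculation, C4-N6 has made 28% of its change in bond order at the transition state, and S2-C1 has made 7% of its change in bond order. C4-N6 is further along than S2-C1 at the transition state.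

Where on the path does this point lie? The saddle point is early.

Which partner gives electrons? Across the frontier orbitals, the gap from the HOMO of partner A to the LUMO of partner B at B3LYP-D3(BJ)/def2-SVP, 6.7 eV, is larger than the gap from the HOMO of partner B to the LUMO of partner A at B3LYP-D3(BJ)/def2-SVP, 3.5 eV. The computed charges add to this: partner B has given up 0.20 e of charge at the transition state, and partner A has taken up 0.20 e of charge at the transition state.

What does it cost to bend each partner into shape? The level here is ωB97M-V/def2-TZVP//B3LYP-D3(BJ)/def2-SVP in the gas phase and the kind of energy electronic energy, save where another is named; a barrier is measured from the complex of the two partners. For the distortion, the electronic distortion energy of partner A at B3LYP-D3(BJ)/def2-SVP in the gas phase, 11.1 kcal/mol, is larger than that of partner B, 2.8 kcal/mol. Against that cost stands an electronic interaction energy of -18.8 kcal/mol between the two distorted partners at the transition state at B3LYP-D3(BJ)/def2-SVP in the gas phase.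

How high is the barrier? The calculation gives a 10.0 kcal/mol barrier at ωB97M-V/def2-TZVP//B3LYP-D3(BJ)/def2-SVP in the gas phase, in electronic energy, above the complex of the two partners.

Where does the step end? The ring product lies at the close of the path, with a -38.6 kcal/mol reaction energy at ωB97M-V/def2-TZVP//B3LYP-D3(BJ)/def2-SVP in the gas phase, in electronic energy, between the minima at the two ends of the path.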